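`Br[C:5]#[N+:1][O-:8].O=C/[CH:4]=[CH:7]/c1ccco1`

What happens when this nitrile oxide meets this unsaturated aldehyde, and what does the barrier of that step come to?

The ring of atoms in which the bonds change has five members at the saddle point, C5, N1, O8, C7 and C4, and in the transition state the aldehyde's carbonyl group is s-trans to the reacting double bond beside it. The reaction as drawn, with those atoms labelled, is `Br[C:5]#[N+:1][O-:8].O=C/[CH:4]=[CH:7]/c1ccco1>>O=C[C@@H:4]1[C:5](Br)=[N:1][O:8][C@H:7]1c1ccco1`. As drawn, from left to right, this step is a 1,3-dipolar cycloaddition of a nitrile oxide to an alkene.

Take the two molecules in turn. The nitrile oxide is a chain of four atoms: a bromine on C5, a triple bond from C5 to N1, and a single bond from N1 to O8. N1 carries a formal positive charge and O8 a formal negative charge, and the molecule as a whole is neutral. C5 and O8 are the two ends of the three-atom stretch that reacts.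

The alkene has its double bond between C4 and C7, drawn trans. C4 bears the aldehyde group and one hydrogen. C7 bears one hydrogen and a furan ring, attached through the ring carbon next to the ring oxygen.

Each end of the three-atom stretch bonds to one alkene carbon: C5 to C4, and O8 to C7. So C5-C4 forms and O8-C7 forms in the same step. C5-N1 drops to a double bond, and C4-C7 drops to a single bond. No bond breaks as drawn, and every atom of both molecules stands in the product. The aldehyde group and the furan ring are drawn unchanged on both sides.

The product is a new five-membered ring of C4, C5, N1, O8 and C7, with a carbon-nitrogen double bond and no formal charges. In it C5 bears the bromine, C4 the aldehyde group and C7 the furan ring, and C4 and C7 are stereocentres.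

Both barriers count from the separated molecules, at B3LYP-D3(BJ)/def2-SVP, with geometries and harmonic frequencies of that level, as ideal gases at 298.15 K and 1 atm each; in this class two molecules meet at the saddle point. Added here are the changes in zero-point energy and thermal enthalpy and the entropy term, which is minus the temperature times the change in entropy. A correction of +12.3 kcal/mol leads from 4.5 kcal/mol in electronic energy to 16.8 kcal/mol in free energy. By itself the entropy term is +12.6 kcal/mol: two molecules that moved freely are one unit at the saddle point, and that motion is now vibration. 1,460 reactions counted for the class: a median correction of +13.2 kcal/mol, four in five between +11.6 kcal/mol and +14.5 kcal/mol; here it lies inside that range. For a further reaction of the class: its electronic barrier plus 13.2 kcal/mol, margin 1.6 kcal/mol: enough in at least four of five counted reactions. 4.5 kcal/mol plus 13.2 kcal/mol makes 17.7 kcal/mol; computed: 16.8 kcal/mol; the gap, 0.9 kcal/mol, lies inside the margin.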